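This case starts at the reactant end of the path, with two separate molecules and no new bond between them. The step under discussion is `C[c:7]1oc(=O)[cH:4][cH:5][cH:1]1.CC(=O)[C:2]#[CH:9]>>CC(=O)[C:2]1=[CH:9][C@@H:4]2C(=O)O[C@@:7]1(C)[CH:1]=[CH:5]2`. The step drawn here, read from left to right, is a Diels-Alder reaction of a 2-pyrone with an alkyne.

The ring compound `C[c:7]1oc(=O)[cH:4][cH:5][cH:1]1` has a six-membered ring of five carbon atoms and one oxygen atom. C7 carries the methyl group and is bonded to the ring oxygen and to C1. From C1 the ring runs through C5 to C4, and C4 is bonded to the ring carbonyl carbon, which in turn is bonded to the ring oxygen. In the alkyne `CC(=O)[C:2]#[CH:9]`, C2 carries the acetyl group, C9 carries a hydrogen atom, and C9-C2 is drawn as a triple bond.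

Two bonds form, C4-C9 and C7-C2. C9-C2 drops to a double bond, C4-C5 and C1-C7 drop to a single bond, and C5-C1 rises to a double bond. In the product `CC(=O)[C:2]1=[CH:9][C@@H:4]2C(=O)O[C@@:7]1(C)[CH:1]=[CH:5]2`, C4 and C7 are each joined to one former alkyne carbon and remain linked through the carbonyl carbon and the oxygen atom. The structures leave open how high the path climbs and how the changes in C4-C9 and C7-C2 are arranged along it.

Two conventions apply from here on. The level is B3LYP-D3(BJ)/def2-SVP in the gas phase and the energies are given in electronic energy, unless something else is named; a barrier is counted from the complex of the two partners. By bond order is meant the Wiberg bond order in the IAO basis, by charge the IAO charge.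

The atoms to look at are C4 with C9, and C7 with C2. 25% into the stretch of the path in which the bonds change, the electronic energy at B3LYP-D3(BJ)/def2-SVP in the gas phase stands at 22.6 kcal/mol above the complex of the two partners; C4-C9 is 2.22 Å long (bond order 0.24), C7-C2 is 2.56 Å long (0.12).

Where does the transition state lie? The transition state lies at 39% of the stretch of the path in which the bonds change. How high does the path stand there? The calculation puts the climb at a 25.2 kcal/mol barrier in electronic energy above the complex of the two partners at B3LYP-D3(BJ)/def2-SVP in the gas phase. Beside it stands a 27.0 kcal/mol barrier in electronic energy above the complex of the two partners at ωB97M-V/def2-TZVP//B3LYP-D3(BJ)/def2-SVP in the gas phase.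

Which of the two forming bonds has come further at the transition state? At the transition state, C4-C9 is further along than C7-C2. And how far have they come by the measure of bond order? The two forming bonds have made 34% of their change in bond order at the transition state, on average: by that measure (under 40% early, over 60% late) it is early; where it lies on the way, in per cent of the stretch, is another measure.

Do the two bonds change together or one after the other? Along the path C4-C9 changes before C7-C2. In terms of the stretch, C4-C9 is half changed at 42% of the stretch of the path in which the bonds change, and C7-C2 is half changed at 60% of that stretch. The path runs in one stage.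

The next point to inspect again concerns C4-C9 and C7-C2. 76% into the stretch of the path in which the bonds change, the electronic energy at B3LYP-D3(BJ)/def2-SVP in the gas phase stands at 3.3 kcal/mol above the complex of the two partners; C4-C9 is 1.60 Å long (bond order 0.90), C7-C2 is 1.98 Å long (0.69). The point at 76% of that stretch is not the path's end: its energy stands 31.3 kcal/mol above the minimum at the product end of the path. The step has a -28.0 kcal/mol reaction energy in electronic energy between the minima at the two ends of the path at B3LYP-D3(BJ)/def2-SVP in the gas phase.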